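`[H]/N=[C:8](/N)[CH2:7]/[C:5](N)=[N:3]/C`

The bond to be made is C8-N3 and the bond to be broken is C7-C8, as drawn in `[H]/N=[C:8](/N)[CH2:7]/[C:5](N)=[N:3]/C>>[H]/N=[C:8](/N)[N:3](C)[C:5](N)=[CH2:7]`. A carbon-nitrogen bond forms, a carbon-carbon bond breaks, a carbon-carbon single bond becomes a double bond and a carbon-nitrogen double bond becomes a single bond: this pattern the step shares with the other members of its class, steps that start from one molecule, all from a public data set, all recomputed at one level. In the steps of one class the same bonds change and the same ones share an atom; the members have at most 10 non-hydrogen atoms.

The starting material is an open chain with two amidine carbons, C8 and C5, held apart by the methylene carbon C7. C8 carries an amino group and a double bond to an imine nitrogen that bears one hydrogen. C5 carries an amino group of its own and a double bond to N3, and N3 bears a methyl group. C8 and N3 stand apart in this drawing, with C7 and C5 between them on the chain. At the saddle point these four atoms, C8, C7, C5 and N3, make up a ring of four atoms. In the product N3 bears three single bonds, to its methyl group, to C5 and to C8, and it is the one atom between C8 and C5. C7 is now a terminal methylene double-bonded to C5 alone, which leaves C5 carrying two nitrogens, its amino group and N3.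

Both barriers count from the minimum at the reactant end of the path, at B3LYP-D3(BJ)/def2-SVP in the gas phase, with geometries and harmonic frequencies of that level; in this class one molecule passes through the saddle point. The energy that vibrations keep at absolute zero, the zero-point energy, differs between starting point and saddle point: that difference is added to the electronic barrier. A correction of -2.6 kcal/mol leads from this step's barrier of 62.3 kcal/mol in electronic energy to 59.7 kcal/mol with zero-point energy. 281 of this class's steps give a median correction of -2.1 kcal/mol; their middle four fifths span -3.2 kcal/mol to -1.4 kcal/mol; the step told here lies inside that range. The rule to carry over: electronic barrier less 2.1 kcal/mol gives the barrier with zero-point energy, within 1.1 kcal/mol for at least four in five counted steps. The rule's answer for this step is 60.2 kcal/mol, the calculated barrier 59.7 kcal/mol; they part by 0.5 kcal/mol: inside the margin.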